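Student: Which bonds change when this ring hands two hydrogens to ethyne?

Tutor: Start with the groups beside the reacting atoms, in the reaction as drawn: `CC(=O)OC[C:7]1=[CH:9][CH:3]=[C:2](C)[CH2:12][CH2:4]1.[CH:11]#[CH:1]>>CC(=O)OC[c:7]1[cH:9][cH:3][c:2](C)[cH:12][cH:4]1.[CH2:11]=[CH2:1]`. The step drawn here, read from left to right, is a transfer of two hydrogens from a cyclohexadiene to an alkyne, drawn as one step. On the left stand two molecules. The cyclohexadiene `CC(=O)OC[C:7]1=[CH:9][CH:3]=[C:2](C)[CH2:12][CH2:4]1` has its two methylene groups at C12 and C4, bonded to each other. C12 is joined to C2, which bears a methyl group. C4 is joined to C7, which bears a methylene group carrying the acetate ester. The diene runs from C7 to C2 over C9 and C3, with its double bonds at C7-C9 and C3-C2. Of the hydrogens on the two ring methylene groups, H12 sits on C12 and H4 on C4. The other molecule, ethyne `[CH:11]#[CH:1]`, has C11 and C1 joined by a triple bond, each with one hydrogen. On the right stand the ester `CC(=O)OC[c:7]1[cH:9][cH:3][c:2](C)[cH:12][cH:4]1`, whose benzene ring carries the methyl group and the ester's methylene group on opposite ring positions, and ethene `[CH2:11]=[CH2:1]`. Two bonds are new there, H12-C11 and H4-C1. Two are gone, H12-C12 and C4-H4. H12 passes from C12 to C11, and H4 passes from C4 to C1. C11-C1, the triple bond of ethyne, is the double bond of ethene. C12 and C4 each bear one hydrogen in the benzene ring.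

Both levels are run on one set of geometries, from B3LYP-D3(BJ)/def2-SVP; each reaction energy is taken between the separate, relaxed molecules of the two sides; the energies are electronic, in the gas phase. From B3LYP-D3(BJ)/def2-SVP to B3LYP-D3(BJ)/def2-TZVP this step's reaction energy goes from -52.7 kcal/mol to -51.7 kcal/mol; that is a shift of +1.0 kcal/mol. In this class, with 46 steps counted, shifts run from +0.6 kcal/mol to +1.4 kcal/mol in eight cases of ten, with a median of +0.9 kcal/mol; this step is among those counted and lies inside that span. With a further step of this class in hand, the reaction energy at B3LYP-D3(BJ)/def2-TZVP is estimated as the one at B3LYP-D3(BJ)/def2-SVP plus 0.9 kcal/mol, with a margin of 0.5 kcal/mol (how far that span reaches from its median); the margin is on the shift between the two levels alone, not on how accurate either level is; 0.5 kcal/mol of margin on a median of 0.9 kcal/mol is more than half: what carries to a further step is the direction of the shift more than its size. For this step the rule yields -52.7 kcal/mol plus 0.9 kcal/mol, that is -51.8 kcal/mol, against -51.7 kcal/mol at B3LYP-D3(BJ)/def2-TZVP; the two values lie 0.1 kcal/mol apart, inside the margin; if the 0.9 kcal/mol is left out, the gap comes to 1.0 kcal/mol.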